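The groups at the reacting atoms can be read straight off the drawing: `C[Se@:8](=[O:1])[CH2:6][CH2:5]C1CCC1>>C[Se:8][OH:1].C1CC([CH:5]=[CH2:6])C1`. The step drawn here, read from left to right, is a selenoxide syn elimination. Selenium, Se8, carries a methyl group, the oxygen O1 on a double bond, and the methylene carbon C6. Next to C6 stands C5, which bears H5, a further hydrogen and a cyclobutyl group. H5 leaves C5 and passes to O1: H5-C5 breaks and H5-O1 forms. C6-Se8 breaks in the same step, and C5-C6 rises to a double bond. One product, `C[Se:8][OH:1]`, has the methyl group and the hydroxyl oxygen O1 on Se8, joined to selenium by a single bond. The other, `[CH2:6]=[CH:5]C1CCC1`, is vinylcyclobutane, with C6 as the methylene end of its alkene and the cyclobutyl group on C5. Barriers are heights above the reactant at its lowest located minimum; the barriers told here are electronic energies, all at B3LYP-D3(BJ)/def2-SVP; every structure stays as optimised in the gas phase; a solvent model changes the energy alone. This step's barrier is 19.1 kcal/mol in the gas phase and 22.3 kcal/mol in a conductor-like polarizable continuum model of acetonitrile: the change of medium shifts the barrier by +3.2 kcal/mol. In the class as counted, 134 steps, the same change of medium shifts the barrier by +2.1 kcal/mol in the median, and by +0.8 kcal/mol to +3.0 kcal/mol in eight of ten; this step is one of the counted; it lies above that span. Turning to a further step of this class, the barrier in the conductor-like model of acetonitrile is estimated as the one in the gas phase plus 2.1 kcal/mol, the margin being 1.3 kcal/mol, the farthest that the span runs from its median; the margin speaks of the shift alone and leaves open whether the continuum model is right; at 1.3 kcal/mol the margin is over half of the median's 2.1 kcal/mol: the rule says which way the barrier shifts rather than how far. On the present step 19.1 kcal/mol plus 2.1 kcal/mol comes out at 21.2 kcal/mol; the barrier computed in the conductor-like model of acetonitrile is 22.3 kcal/mol, so that 1.1 kcal/mol lies between the two, inside the margin; had nothing been added, 3.2 kcal/mol would lie between the two; the margin goes by the span's longer side, so a step past the end that lies nearer the median may still be inside it. On the same geometries the more reliable ωB97M-V/def2-TZVP gives this step a gas-phase barrier of 26.9 kcal/mol.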